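What does this diazo compound do to this thiocarbonyl compound, and what barrier does the step have?

Start with what sits on the reacting atoms in `CC(=O)[CH:3]=[N+:4]=[N-:7].COC[C:5](C)=[S:1]>>COC[C@@:5]1(C)[N:7]=[N:4][C@@H:3](C(C)=O)[S:1]1`: C3 of the diazo compound carries one hydrogen and an acetyl group, and C5 of the thiocarbonyl compound carries a methyl group and a methoxymethyl group. As drawn, from left to right, this step is a 1,3-dipolar cycloaddition of a diazo compound to a thiocarbonyl group. Look along the diazo chain: C3 is double-bonded to N4, which holds a formal positive charge, and N4 is bonded to the terminal N7, which holds a formal negative charge. In the partner, C5 is double-bonded to the terminal S1. C3-S1 forms, tying one end of the diazo unit to the sulfur, and N7-C5 forms, tying the other end to the thiocarbonyl carbon. C3-N4 drops to a single bond. S1-C5 drops to a single bond. The product is a five-membered ring of S1, C3, N4, N7 and C5 with a nitrogen-nitrogen double bond; C3 holds its hydrogen and acetyl group beside S1 and N4, and C5 holds its methyl and methoxymethyl groups beside S1 and N7.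

Counted from the separated molecules: electronic energies, gas phase, geometries from B3LYP-D3(BJ)/def2-SVP throughout. This step's barrier is 2.4 kcal/mol at B3LYP-D3(BJ)/def2-SVP and 7.0 kcal/mol at B3LYP-D3(BJ)/def2-TZVP: it moves by +4.6 kcal/mol. Over 47 steps of the class, computed alike, that change has a median of +3.5 kcal/mol; its middle eight tenths run from +2.3 kcal/mol to +4.1 kcal/mol: this step lies over the upper end of that span. For a next step of this class computed alike, add the class's median to its barrier at B3LYP-D3(BJ)/def2-SVP and allow 1.2 kcal/mol either way for the barrier at B3LYP-D3(BJ)/def2-TZVP: among the steps counted the allowance covered eight of ten or more. Left as they are, this step's two barriers are 4.6 kcal/mol apart; the sum with the median, 5.9 kcal/mol, is 1.1 kcal/mol off, within the allowance; the allowance is the greater distance from the median to an end of the span, so a step past the end nearer the median may still lie within it. This step is one of the 47 steps counted.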